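`CO[C@@H]1[C@H](C=O)[C@H:9]2[CH:5]=[CH:7][C@@H:2]1[C:3](=O)[O:6]2`

Look at the two bridgehead carbons, C2 and C9. C2 carries the carbonyl carbon C3 and stands next to the carbon with the methoxy group. C9 carries the ring oxygen O6 and stands next to the carbon with the aldehyde group. On one side of the six-membered carbon ring, C7 and C5 link the two bridgeheads through a double bond. Here is the whole step: `CO[C@@H]1[C@H](C=O)[C@H:9]2[CH:5]=[CH:7][C@@H:2]1[C:3](=O)[O:6]2>>O=[C:3]=[O:6].CO[C@@H]1[C@H](C=O)[CH:9]=[CH:5][CH:7]=[CH:2]1`.

The step drawn here, read from left to right, is a retro-Diels-Alder loss of carbon dioxide from the bicyclic adduct of a 2-pyrone and an alkene.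

Which bonds change? C2-C3 breaks, C9-O6 breaks, and the bridge leaves as carbon dioxide. C2-C7 rises to a double bond, C5-C9 rises to a double bond, and C7-C5 drops to a single bond. In the departing fragment, O6-C3 rises to a double bond.

What would the structures alone lead you to expect? The forecaster reasoned that carbon dioxide is an exceptionally stable small molecule. The forecaster expected the conjugated diene of the product to add to the driving force. The forecaster reasoned that the balance should be downhill in electronic energy because the step trades two single bonds for a very strong carbon-oxygen pi bond and two conjugated carbon-carbon pi bonds, mistakenly leaving out the C7-C5 pi bond that is also lost. It thought a cyclic transition state should keep the barrier below that of a simple homolysis.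

Now you need a footing for the numbers. Energies are given in electronic energy at ωB97M-V/def2-TZVP//B3LYP-D3(BJ)/def2-SVP in the gas phase and a barrier is counted from the reactant at its lowest located minimum, unless something else is named.

How high is the climb? The calculation arrives at a barrier that comes to 39.0 kcal/mol above the reactant at its lowest located minimum, in electronic energy at ωB97M-V/def2-TZVP//B3LYP-D3(BJ)/def2-SVP in the gas phase. The blind forecast of 31.0 kcal/mol for the barrier in electronic energy above the reactant at its lowest located minimum at ωB97M-V/def2-TZVP//B3LYP-D3(BJ)/def2-SVP in the gas phase proved 8.0 kcal/mol too low.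

Zero-point energy is the vibrational energy that a molecule keeps even at absolute zero. With that term included, you reach a barrier that comes to 36.5 kcal/mol above the reactant at its lowest located minimum, in electronic energy with zero-point energy at ωB97M-V/def2-TZVP//B3LYP-D3(BJ)/def2-SVP in the gas phase. Next comes a barrier that comes to 36.9 kcal/mol above the reactant at its lowest located minimum, in enthalpy at ωB97M-V/def2-TZVP//B3LYP-D3(BJ)/def2-SVP in the gas phase.

What about free energy? Here you meet a barrier that comes to 36.0 kcal/mol above the reactant at its lowest located minimum, in free energy (harmonic, 1 atm) at ωB97M-V/def2-TZVP//B3LYP-D3(BJ)/def2-SVP in the gas phase. Treat the low modes separately and you read a barrier that comes to 36.1 kcal/mol above the reactant at its lowest located minimum, in free energy (low modes after Grimme, 1 atm) at ωB97M-V/def2-TZVP//B3LYP-D3(BJ)/def2-SVP in the gas phase.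

And the standard state? For that question you have a barrier that comes to 36.0 kcal/mol above the reactant at its lowest located minimum, in free energy (harmonic, 1 M) at ωB97M-V/def2-TZVP//B3LYP-D3(BJ)/def2-SVP in the gas phase, and a barrier that comes to 36.1 kcal/mol above the reactant at its lowest located minimum, in free energy (low modes after Grimme, 1 M) at ωB97M-V/def2-TZVP//B3LYP-D3(BJ)/def2-SVP in the gas phase.

From where is the barrier counted? The minimum at the reactant end of the path is a starting point of its own, and from there you get a barrier that comes to 39.0 kcal/mol above the minimum at the reactant end of the path, in electronic energy at ωB97M-V/def2-TZVP//B3LYP-D3(BJ)/def2-SVP in the gas phase.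

Where does the step lead? The calculation ends on a -3.0 kcal/mol reaction energy between the separate, relaxed molecules of the two sides, in electronic energy at ωB97M-V/def2-TZVP//B3LYP-D3(BJ)/def2-SVP in the gas phase. The blind forecast of -20.0 kcal/mol for the reaction energy in electronic energy between the separate, relaxed molecules of the two sides at ωB97M-V/def2-TZVP//B3LYP-D3(BJ)/def2-SVP in the gas phase proved 17.0 kcal/mol too low. The path itself has a -7.2 kcal/mol reaction energy between the minima at the two ends of the path, in electronic energy at ωB97M-V/def2-TZVP//B3LYP-D3(BJ)/def2-SVP in the gas phase. Beside it stands a -10.6 kcal/mol reaction energy between the minima at the two ends of the path, in electronic energy at B3LYP-D3(BJ)/def2-SVP in the gas phase.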